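The bonds to be made and broken carry their atom labels in this reaction: `C[c:4]1[n:6][n:8][n:3](-c2ccc(-c3ccc(F)cc3)cc2)[n:1]1>>C[C:4]#[N+:1][N-:3]c1ccc(-c2ccc(F)cc2)cc1.[N:6]#[N:8]`. As drawn, from left to right, this step is a loss of dinitrogen from a 2,5-disubstituted tetrazole to a nitrile imine.

The reactant is a five-membered ring of one carbon and four nitrogens. Going round it, C4 is joined to N6, N6 to N8, N8 to N3, N3 to N1, and N1 back to C4. C4 carries a methyl group. N3 carries the aryl group: a phenyl ring whose para position bears a second phenyl ring, and that second ring has a fluorine at its own para position. N1, N6 and N8 carry no substituent. Neither the methyl group nor the aryl group is among the bonds that change, and each stays on its atom from one side of the arrow to the other.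

The ring has to open in two places: C4-N6 breaks, and N3-N8 breaks. That cuts the ring into two parts. One part holds N6 and N8, the other holds C4, N1 and N3 with both substituents. No new pair of atoms becomes bonded, as C4 and N1 are neighbours in the ring and so are N6 and N8. On the product side, N6 and N8 make up dinitrogen, drawn with a triple bond between them. The organic product is an open chain, drawn with a triple bond between C4 and N1, a formal positive charge on N1 and a formal negative charge on N3.

Gas phase, electronic energies, barriers from the reactant at its lowest located minimum; the geometries come from B3LYP-D3(BJ)/def2-SVP. From B3LYP/def2-SVP to B3LYP-D3(BJ)/def2-SVP this step's barrier goes from 38.8 kcal/mol to 39.0 kcal/mol: by +0.2 kcal/mol. The 171 steps of its class computed alike show -0.1 kcal/mol in the median for that change, eight of ten between -0.6 kcal/mol and +0.2 kcal/mol: this step lies at the upper edge of that span. Between B3LYP/def2-SVP and B3LYP-D3(BJ)/def2-SVP the class's median move is small, -0.1 kcal/mol: on a next step of this class computed alike it is the allowance that counts: 0.5 kcal/mol around the barrier at B3LYP/def2-SVP with the median added, as in eight of ten or more of these steps. For this step the sum is 38.7 kcal/mol and the barrier at B3LYP-D3(BJ)/def2-SVP 39.0 kcal/mol: 0.3 kcal/mol apart, within the allowance; with nothing added the two barriers lie 0.2 kcal/mol apart; this step is itself among the 171 steps counted.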